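`[CH:9]#[N+:4][CH2-:6].FC(F)(F)OC[C:3]#[CH:5]>>FC(F)(F)OC[C:3]1=[CH:5][CH2:6][N:4]=[CH:9]1`

`[CH:9]#[N+:4][CH2-:6].COC(=O)CC[C:3]#[CH:5]>>COC(=O)CC[C:3]1=[CH:5][CH2:6][N:4]=[CH:9]1`

As drawn, from left to right, either reaction is a 1,3-dipolar cycloaddition of a nitrile ylide to an alkyne.

Same in both: one partner is the nitrile ylide, with C9 carrying a hydrogen and triple-bonded to N4, N4 bearing a formal positive charge, and C6, a methylene end, bearing a formal negative charge. The other partner in both is a terminal alkyne, C3 triple-bonded to C5, with a hydrogen on C5 and a methylene carbon on C3. Two bonds form in both reactions: C9-C3 and C6-C5. As drawn, no bond breaks. C3-C5 is drawn triple in the alkyne and double in the product, and the carbon-nitrogen triple bond of the ylide is drawn double in the product, between N4 and C9. What differs is the one group on that methylene carbon. In the trifluoromethoxy member it is a trifluoromethoxy group, bound through oxygen; in the (methoxycarbonyl)methyl member it is a (methoxycarbonyl)methyl group, a second methylene carrying a methyl ester. The methylene that bears the group is bonded to C3: the group stands one carbon away from a reacting atom, on a carbon that forms no new bond. Each product has a five-membered ring with one nitrogen in it. Around the ring the atoms run C3, C5, C6, N4, C9, and the side chain with the changed group stays on C3.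

The geometries come from B3LYP-D3(BJ)/def2-SVP for both kinds of energy, the harmonic frequencies from the same level; the barriers are given at B3LYP-D3(BJ)/def2-SVP, in the gas phase, all of them; a gap is called only where it is larger than 1.0 kcal/mol; for either member a barrier is the height above the separated molecules; zero-point-corrected means that the zero-point energy of the harmonic vibrations is added to the electronic energy.

The trifluoromethoxy member comes to a barrier of 2.9 kcal/mol in electronic energy, the (methoxycarbonyl)methyl member to one of 6.3 kcal/mol, a gap of 3.4 kcal/mol with the trifluoromethoxy member as the lower.

In the zero-point-corrected energy one finds a barrier of 4.0 kcal/mol for the trifluoromethoxy member and of 7.8 kcal/mol for the (methoxycarbonyl)methyl member: the two lie 3.8 kcal/mol apart, and the trifluoromethoxy member has the lower barrier.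

Going from electronic energy to the zero-point-corrected energy, the barrier of the trifluoromethoxy member moves by +1.1 kcal/mol, that of the (methoxycarbonyl)methyl member by +1.5 kcal/mol; the gap between the two, counted as the (methoxycarbonyl)methyl member's barrier less the trifluoromethoxy member's, changes from +3.4 kcal/mol to +3.8 kcal/mol, by 0.4 kcal/mol.

Across 136 counted pairs of 153 reactions in this class, a gap moves by 0.2 kcal/mol in the median where a barrier moves by 0.9 kcal/mol (sizes alone), and by 0.4 kcal/mol or less in eight pairs of ten; the order that is called in electronic energy, in 99 pairs, stands in the zero-point-corrected energy in 94, is turned round in none and is too close to call in 5; the count takes in this pair too.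

Should a further pair of this class come up, the gap in electronic energy carries over to the zero-point-corrected energy as it is, within 0.4 kcal/mol in eight cases of ten; against a gap's 0.2 kcal/mol, a barrier's own median move is 0.9 kcal/mol: twice as much or more; the 0.4 kcal/mol comes from the spread of the gaps' moves and says nothing of the error of the harmonic treatment.

Here the gap moves by 0.4 kcal/mol, which is within the allowance of 0.4 kcal/mol; and the order stands: the lower barrier is the trifluoromethoxy member's in electronic energy and in the zero-point-corrected energy.

How often such an estimate holds was counted on some computed cases of the class; for further cases it may hold less often.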